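`CCC(=O)[C:5]1=[C:2](Cl)[CH2:4][N:6]=[N:1][CH2:7]1`

The question is this: when five substituted rings lose dinitrogen, which quantity changes from member to member along with the barrier?

Chlorine sits on C2 in all five members, and the group that varies sits on C5. These two carbons are joined by a double bond. Each of them has a methylene neighbour that carries a nitrogen: C2 is bonded to C4, and C4 to N6, while C5 is bonded to C7, and C7 to N1. N1 and N6 are joined by a double bond, and this closes the ring. Each reactant is a six-membered ring of four carbon atoms and two nitrogen atoms.

The propanoyl member, `CCC(=O)C1=C(Cl)CN=NC1`, serves as the example, with its labelled reaction `CCC(=O)[C:5]1=[C:2](Cl)[CH2:4][N:6]=[N:1][CH2:7]1>>CCC(=O)[C:5]([C:2](Cl)=[CH2:4])=[CH2:7].[N:6]#[N:1]`. All five members share this set of bond changes. Two bonds break, C4-N6 and C7-N1. C4-C2 rises to a double bond, C5-C7 rises to a double bond, and C2-C5 drops to a single bond. N1-N6 rises to a triple bond. The products in this example are the diene `C=C(Cl)C(=C)C(=O)CC` and dinitrogen, `N#N`.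

What differs is the atom and the group attached to C5. That carbon is bonded directly to C7 and stands two bonds from C4. The five members fall into three groups as drawn. In the first, the atom on C5 has a double bond to oxygen: a carbonyl carbon in the propanoyl member and a formally positive nitrogen, with a formally negative oxygen beside it, in the nitro member, `O=[N+]([O-])[C:5]1=[C:2](Cl)[CH2:4][N:6]=[N:1][CH2:7]1`. In the second, the atom on C5 bears three methyl groups: carbon in the tert-butyl member, `CC(C)(C)[C:5]1=[C:2](Cl)[CH2:4][N:6]=[N:1][CH2:7]1`, and silicon in the trimethylsilyl member, `C[Si](C)(C)[C:5]1=[C:2](Cl)[CH2:4][N:6]=[N:1][CH2:7]1`. The fluoro member, `F[C:5]1=[C:2](Cl)[CH2:4][N:6]=[N:1][CH2:7]1`, stands alone, with a single halogen atom on C5 and chlorine on the neighbouring C2.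

How high are the barriers? For all energies from here on, barriers are counted from the reactant at its lowest located minimum; unless something else is named they are given in electronic energy, in the gas phase, at ωB97M-V/def2-TZVP//B3LYP-D3(BJ)/def2-SVP. In the first group, the barrier in electronic energy above the reactant at its lowest located minimum at ωB97M-V/def2-TZVP//B3LYP-D3(BJ)/def2-SVP in the gas phase for the nitro member, 12.2 kcal/mol, is lower than that for the propanoyl member, 14.9 kcal/mol. In the second group, the barrier in electronic energy above the reactant at its lowest located minimum at ωB97M-V/def2-TZVP//B3LYP-D3(BJ)/def2-SVP in the gas phase for the tert-butyl member, 14.5 kcal/mol, and that for the trimethylsilyl member, 13.7 kcal/mol, are about the same. For the remaining ring the calculation has a barrier for the fluoro member of 12.7 kcal/mol in electronic energy above the reactant at its lowest located minimum at ωB97M-V/def2-TZVP//B3LYP-D3(BJ)/def2-SVP in the gas phase. The five members cover a range of 2.7 kcal/mol between the lowest and the highest value of the barrier in electronic energy above the reactant at its lowest located minimum at ωB97M-V/def2-TZVP//B3LYP-D3(BJ)/def2-SVP in the gas phase in the series.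

Which other quantity goes with these numbers? The candidates are taken one at a time, and for those that concern bonds and atoms, by bond order is meant the Wiberg bond order in the IAO basis, by charge the IAO charge, at B3LYP-D3(BJ)/def2-SVP.

The first candidate is the breaking bond at C4, the methylene next to the chlorine-bearing carbon. In rising order of the length of C4-N6 at the transition state: the fluoro member, 1.79 Å; the tert-butyl member, 1.84 Å; the trimethylsilyl member, 1.88 Å; the nitro member, 1.94 Å; the propanoyl member, 1.99 Å. Does the C4-N6 distance go along with the barrier here? Among the five members, in four of the six pairs that differ in both, the lower barrier in electronic energy above the reactant at its lowest located minimum at ωB97M-V/def2-TZVP//B3LYP-D3(BJ)/def2-SVP in the gas phase goes with the shorter C4-N6 distance at the transition state, in the other two with the longer: the two do not go one way together.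

The second breaking bond stands at C7, the methylene next to the carbon with the varied group. In rising order of the length of C7-N1 at the transition state: the propanoyl member, 1.73 Å, and the nitro member, 1.74 Å, about the same; the trimethylsilyl member, 1.81 Å; the tert-butyl member, 1.85 Å, and the fluoro member, 1.87 Å, about the same. Does the C7-N1 distance go along with the barrier here? Among the five members, in two of the four pairs that differ in both, the lower barrier in electronic energy above the reactant at its lowest located minimum at ωB97M-V/def2-TZVP//B3LYP-D3(BJ)/def2-SVP in the gas phase goes with the shorter C7-N1 distance at the transition state, in the other two with the longer: the two do not go one way together; in two further pairs the barrier differs though that distance does not.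

Next comes the progress of the two breaking bonds within single members. In the second group, at the transition state of the tert-butyl member, C7-N1 and C4-N6 are about equally far along, and at the transition state of the trimethylsilyl member, C4-N6 and C7-N1 are about equally far along. For the ring with two halogens, C7-N1 and C4-N6 are about equally far along at the transition state of the fluoro member.

Where on the path does each transition state stand? The transition state of the nitro member is early, and the transition state of the fluoro member is early. For the rest, the transition state of the propanoyl member is central; the transition state of the tert-butyl member is central; the transition state of the trimethylsilyl member is central.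

What do the charges look like around the varied group? C7 is the carbon to look at, with the first group taken up again. There the calculation has C7 with a charge of -0.17 e at the transition state of the propanoyl member and C7 with a charge of -0.20 e at the transition state of the nitro member. The second group shows C7 with a charge of -0.21 e at the transition state of the tert-butyl member and C7 with a charge of -0.19 e at the transition state of the trimethylsilyl member. The fluoro ring has C7 with a charge of -0.26 e at the transition state of the fluoro member. N1, the nitrogen bonded to C7, is the next atom to ask about. In rising order of the charge on N1 at the transition state: the fluoro member, -0.06 e, and the tert-butyl member, -0.06 e, and the trimethylsilyl member, -0.06 e, about the same; the nitro member, -0.02 e, and the propanoyl member, -0.02 e, about the same.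

Last comes the energy of the whole reaction, from each ring to its diene and dinitrogen. In rising order of the reaction energy in electronic energy between the separate, relaxed molecules of the two sides at ωB97M-V/def2-TZVP//B3LYP-D3(BJ)/def2-SVP in the gas phase: the fluoro member, -40.6 kcal/mol; the nitro member, -37.1 kcal/mol; the tert-butyl member, -36.0 kcal/mol; the propanoyl member, -34.5 kcal/mol, and the trimethylsilyl member, -33.8 kcal/mol, about the same. Does the reaction energy go along with the barrier here? Among the five members, in every pair that differs in both, the lower barrier in electronic energy above the reactant at its lowest located minimum at ωB97M-V/def2-TZVP//B3LYP-D3(BJ)/def2-SVP in the gas phase goes with the lower reaction energy between the separate, relaxed molecules of the two sides; in one further pair the barrier differs though the reaction energy does not.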